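Notes to self, on this one step. As drawn: `N1[C@](CO)([C@H]([C@@H:1](O)C1)O)c1cc(OC)ccc1.[O:8][N:9]1C(=O)c2ccccc2C1=O>>[C@]1(CO)(c2cc(ccc2)OC)NC[C:1]([C@@H]1O)O.c12c(cccc1)C(=O)[N:9]([OH:8])C2=O`. The substrate is a five-membered ring with one nitrogen. Its quaternary carbon bears a hydroxymethyl group and a methoxy-substituted benzene ring, and the next two ring carbons on the other side each carry a hydroxyl group. C1 is one of those two carbons, and it also holds H1. In the phthalimide oxyl, the radical oxygen O8 sits on N9, and N9 stands between two carbonyl groups. Between the two sides, the C1-H1 bond breaks and the H1-O8 bond forms. In the products, C1 is a carbon radical that keeps its hydroxyl group, and O8 carries the former H1. The reaction is a hydrogen atom transfer to the phthalimide N-oxyl radical.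

The forecaster had the drawings, the bonds that change, the method and the questions, and no number. The forecaster reasoned that the new bond on O8 should be fairly weak for its kind, because delocalisation over nitrogen and oxygen should stabilise the oxyl radical. It expected the two acyl groups to make that radical more electrophilic. The forecaster thought the lone pairs of the hydroxyl oxygen on C1 would weaken the C1-H1 bond and stabilise the developing radical. Those lone pairs should also donate into an electron-poor transition state. The neighbouring hydroxyl-bearing carbon was thought to offset this polar help slightly by inductive pull. The ring amine should help C1 only modestly. The forecaster assumed the two partners would be bound to each other through the hydroxyl or amine groups and the carbonyl or oxyl oxygen. Bringing the oxyl oxygen onto H1 should give up some of that binding and raise the barrier a little. The forecaster judged the free energy correction to be small because the partners would be associated beforehand. Loss of the stretching zero-point energy should lower the barrier slightly. The forecaster pictured a nearly symmetric transition state with C1-H1 a touch longer than H1-O8.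

Now the numbers. Here the zero is the complex of both partners, in gas-phase free energy (1 atm, 298 K, Grimme's treatment of low modes). The neural network potential OrbMol v2 supplied the structures and energies. The potential imitates ωB97M-V with def2-TZVPD. A small network taught on like steps at the potential's target DFT level corrected each electronic energy.

The calculation gives a 17.9 kcal/mol barrier, and the blind guess of 13.0 kcal/mol for the barrier lay 4.9 kcal/mol too low. This step carries an energy change of 11.6 kcal/mol between the minima at either end, the products staying together as one complex. Just one starting conformer and arrangement of the partners was followed.

On to the geometry. On the phthalimide side the structures show N9-O8 of length 1.25 Å at the path's reactant end, N9-O8 at 1.32 Å at the saddle point and N9-O8 at 1.36 Å at the product end of the path. For the bond that forms, the product has H1-O8 of length 0.99 Å at the path's end. The optimised saddle structure has H1-O8 measuring 1.25 Å at the transition state, and the guess of 1.25 Å for H1-O8 proved right to the printed digit. Turning to the bond that breaks, the substrate shows C1-H1 measuring 1.09 Å at the path's reactant end. The computed geometry has a C1-H1 length of 1.29 Å in the transition state, and the forecast of 1.29 Å for C1-H1 proved right to the printed digit. The drawing leaves out a hydrogen bond from a hydroxyl hydrogen that stays on its atom to a carbonyl oxygen (two bonds from N9), present at all three points. Thermal terms were taken from the uncorrected potential.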